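Three bonds are at stake in `C[O:7][C:5]Cl.Clc1ccccc1[SiH3:4]>>C[O:7][C@H:5](Cl)[SiH2:4]c1ccccc1Cl`: C5-Si4 and C5-H4 form, and Si4-H4 breaks. The step drawn here, read from left to right, is an insertion of a singlet carbene into the Si-H bond of a hydrosilane. On the left, C5 carries two substituents, the oxygen O7 with its methyl group and a chlorine atom. On the right, the same carbon carries four: O7, the chlorine, Si4 and H4. Si4 starts with three hydrogens and a chlorophenyl ring, whose chlorine stands on the ring carbon next to the point of attachment. It ends with two hydrogens, that same ring and the new partner C5. H4 has moved from silicon to carbon in the same step.

One saddle point lies between these two ends, and its barrier can be quoted as several numbers. How high is it in the reference setting? How far does the number move when the energy method changes on unchanged structures? How far does it move when a continuum solvent surrounds the system? And where does the step end?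

For every value that comes next, unless the sentence names something else, read every energy as electronic energy at ωB97M-V/def2-TZVP on geometries from B3LYP-D3(BJ)/def2-SVP in the gas phase and every barrier as measured from the separated molecules. The climb to the saddle point is a 21.1 kcal/mol barrier at ωB97M-V/def2-TZVP//B3LYP-D3(BJ)/def2-SVP in the gas phase, in electronic energy, above the separated molecules.

The next question concerns the method alone. With the saddle point and the minima on both sides kept as optimised at B3LYP-D3(BJ)/def2-SVP, the barrier in electronic energy above the separated molecules in the gas phase comes to 11.0 kcal/mol at B3LYP-D3(BJ)/def2-SVP, 19.3 kcal/mol at M06-2X/def2-TZVP, 16.8 kcal/mol at ωB97X-D/def2-SVP and 21.1 kcal/mol at ωB97M-V/def2-TZVP. What does a change of method do to the number, starting from the level that built the structures? Set against B3LYP-D3(BJ)/def2-SVP, M06-2X/def2-TZVP//B3LYP-D3(BJ)/def2-SVP raises the barrier, counted from the separated molecules, by 8.3 kcal/mol; both barriers are in electronic energy in the gas phase. Set against B3LYP-D3(BJ)/def2-SVP, ωB97X-D/def2-SVP//B3LYP-D3(BJ)/def2-SVP raises the barrier, counted from the separated molecules, by 5.8 kcal/mol; both barriers are in electronic energy in the gas phase.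

Solvent comes last, with two continuum treatments for each of two solvents. For the first solvent, the barrier, counted from the separated molecules, rises by 2.5 kcal/mol on the way from the gas phase into a conductor-like polarizable continuum model of acetonitrile, at B3LYP-D3(BJ)/def2-SVP, in electronic energy, and the barrier, counted from the separated molecules, rises by 1.6 kcal/mol on the way from the gas phase into the SMD (solvation model based on density) continuum model of acetonitrile, at B3LYP-D3(BJ)/def2-SVP, in electronic energy. For the second solvent, the barrier, counted from the separated molecules, rises by 1.4 kcal/mol on the way from the gas phase into a conductor-like polarizable continuum model of toluene, at B3LYP-D3(BJ)/def2-SVP, in electronic energy, and the barrier, counted from the separated molecules, moves by 0.4 kcal/mol on the way from the gas phase into the SMD (solvation model based on density) continuum model of toluene, at B3LYP-D3(BJ)/def2-SVP, in electronic energy: the two values count as about the same.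

The path ends at `C[O:7][C@H:5](Cl)[SiH2:4]c1ccccc1Cl`, where C5 holds its four substituents. The step has a -58.3 kcal/mol reaction energy at B3LYP-D3(BJ)/def2-SVP in the gas phase, in electronic energy, between the minima at the two ends of the path. The step has a -57.2 kcal/mol reaction energy at ωB97M-V/def2-TZVP//B3LYP-D3(BJ)/def2-SVP in the gas phase, in electronic energy, between the minima at the two ends of the path.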